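Start at the reactant end of the path, where every bond stands as drawn: `CC(C)[N-:3]/[N+:7](C)=[N:4]/C.CC(=O)[C:5]#[CH:8]>>CC(=O)[C:5]1=[CH:8][N:4](C)[N:7](C)[N:3]1C(C)C`. The step drawn here, read from left to right, is a 1,3-dipolar cycloaddition of an azimine to an alkyne.

Take the left-hand side atom by atom. The azimine, `C/[N:4]=[N+:7](\C)[N-:3]C(C)C`, is an open chain of three nitrogens, N3, N7 and N4. N7 is the middle atom and carries the formal plus charge and a methyl group. N3 carries the formal minus charge and an isopropyl group, joined through the branching carbon of that group. N4 carries a methyl group and is tied to N7 by a double bond, while N7-N3 is drawn as a single bond. All three nitrogens bear a carbon group, and none bears a hydrogen.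

The alkyne, `[CH:8]#[C:5]C(C)=O`, is a ketone with its carbonyl carbon bonded straight to C5, so C5 carries an acetyl group. At the other end of the triple bond sits C8, which carries a hydrogen. The two alkyne carbons differ as drawn, and the two end nitrogens differ as well, one with methyl and one with isopropyl. That leaves two ways of joining the ends, and the step at hand is one of them.

Here N4 goes to C8 and N3 goes to C5. Two bonds form: N4-C8, between the methyl-bearing nitrogen and the hydrogen-bearing carbon, and N3-C5, between the isopropyl-bearing nitrogen and the acetyl-bearing carbon. Nothing breaks outright. C8-C5 drops to a double bond, and N4-N7 drops to a single bond. N7-N3 is drawn single on both sides of the arrow. Both formal charges are gone from the drawing on the right, `CC(=O)C1=CN(C)N(C)N1C(C)C`, a neutral molecule.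

That product is a five-membered ring of C5, C8, N4, N7 and N3, with its one ring double bond between C5 and C8. The three nitrogens stand in a row in the ring and keep their groups: methyl on N4, methyl on N7, isopropyl on N3. The acetyl group stays on C5, now next to N3, and the hydrogen stays on C8, now next to N4. At the saddle point the reacting atoms form a ring of five atoms.

A bond's progress is the share made of its change in Wiberg bond order from end to end of the path; the energies, electronic, in the gas phase, at B3LYP-D3(BJ)/def2-SVP, count from the complex of the two partners. 12.3 kcal/mol is the barrier, -52.6 kcal/mol the reaction energy. At the saddle point N4-C8 measures 1.87 Å (bond order 0.48) and N3-C5 measures 2.65 Å (bond order 0.16). The 158 steps of its class, computed alike, have a median of 30% for how far the two forming bonds have come at the saddle point, and eight of ten lie between 28% and 32%; here it is 28% on the mean: this step lies at the lower edge of that span, within a point of its end. Up to a reaction energy of -51.5 kcal/mol, their median, these steps make up the more downhill half, with saddle points at a median of 29%; the other half at 30%: within a point of each other: in this class the two halves do not part; this step is of the more downhill half. Its class beside two others computed alike, in the order of their median reaction energies; each gives that median and the median of how far the bonds have come at the saddle points: this step's own class, 158 steps: -51.5 kcal/mol, 30%; 251 steps of the kind a [2+2] cycloaddition of two ketenes to a 4-alkylidene beta-lactone (the diketene type): -30.8 kcal/mol, 33%; 71 steps of the kind a 1,3-dipolar cycloaddition of nitrous oxide to an alkene: +0.9 kcal/mol, 42%. Eight of ten or more of the steps of this step's class keep within 2 points of its median; allow for as much on a next step of the class. At the more reliable ωB97M-V/def2-TZVP the median reaction energy for the 1,3-dipolar cycloaddition of nitrous oxide to an alkene would be about -5 kcal/mol in place of +0.9 kcal/mol, so over half of the steps counted for it are downhill, not uphill.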